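`C[C:6]1=[C:2](c2ccc(Cl)cc2)[C@H:1]2CC[C@@H:5]1[C:9]2=[O:4]`

The ketone carbon C9 of `C[C:6]1=[C:2](c2ccc(Cl)cc2)[C@H:1]2CC[C@@H:5]1[C:9]2=[O:4]` is bonded to O4 and to two ring-junction carbons, C1 and C5, and forms the one-atom bridge of a bicyclic skeleton. Each of C1 and C5 bears one hydrogen and one methylene group of a saturated two-carbon bridge. Next to C1 stands C2, which carries a para-chlorophenyl group; next to C5 stands C6, which carries a methyl group. C2 and C6 are joined by a double bond and form the second two-carbon bridge. The right-hand side of the reaction consists of `C[C:6]1=[CH:5]CC[CH:1]=[C:2]1c1ccc(Cl)cc1` and `[C-:9]#[O+:4]`. As drawn, from left to right, this step is a cheletropic loss of carbon monoxide from a cyclic ketone to a diene. Two bonds break, C1-C9 and C5-C9, and these are the only links of the carbonyl carbon to the skeleton. C9 ends up bonded to O4 alone, and C9-O4, drawn double in the ketone, is triple in carbon monoxide. In the six-membered carbocycle, C1-C2 rises to a double bond, C6-C5 rises to a double bond, and C2-C6 drops to a single bond. The new ring is a conjugated diene in which C1 and C5 are alkene carbons, each bearing one hydrogen. The two barriers are taken from the reactant at its lowest located minimum; one level serves throughout, B3LYP-D3(BJ)/def2-SVP in the gas phase, for geometries and harmonic frequencies too; in this class one molecule passes through the saddle point. To the electronic barrier is added the change in zero-point energy, the energy that a molecule's vibrations keep even at absolute zero. In electronic energy the barrier is 37.6 kcal/mol, with zero-point energy 35.0 kcal/mol: this step's correction comes to -2.6 kcal/mol. Among 386 steps of this class the correction runs from -2.8 kcal/mol to -2.3 kcal/mol in four cases of five, with -2.5 kcal/mol as its median; the step told here lies inside that range. On a further step of the class take 2.5 kcal/mol off the electronic barrier and keep a margin of 0.3 kcal/mol: that held in at least four of five counted steps. 37.6 kcal/mol less 2.5 kcal/mol leaves 35.1 kcal/mol; computed: 35.0 kcal/mol; the gap, 0.1 kcal/mol, lies inside the margin.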